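Let us start from the drawing: `C[N:7]=[N+:4]=[N-:8].c1ccc([N:5]=[C:6]=[S:2])cc1>>C[n:7]1[n:4][n:8][s:2]/[c:6]1=[N:5]\c1ccccc1`. What sits at the reacting atoms? In the azide you have the chain N7, N4, N8: a methyl group stands on N7, and N4 and N8 carry no further group. In the other partner you have the chain N5, C6, S2: a phenyl ring stands on N5, right next to C6, and S2 is a bare terminal atom. Now look at C6: it carries two double bonds, one to N5 and one to S2. Which bonds must form? N7-C6 and N8-S2. C6-S2 drops to a single bond, and so does N7-N4. The product holds a five-membered ring. N5 stays outside it, with its phenyl ring.

The step drawn here, read from left to right, is a 1,3-dipolar cycloaddition of an organic azide to an isothiocyanate. This way round at the carbon-sulfur double bond is one of several ways in which these two partners could add: at either double bond of the isothiocyanate group, and either way round at each; calculation alone does not settle which way such partners take in an experiment.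

Now, what do you quote when someone asks for the barrier of this step? Is it one number or several? Does it stay put when you change the kind of energy, and how far does it move at each term? Keep your eye on one saddle point throughout.

One convention comes before any number: read every energy as electronic energy at ωB97M-V/def2-TZVP on geometries from B3LYP-D3(BJ)/def2-SVP in the gas phase unless the sentence names something else, and every barrier as measured from the separated molecules. So how high does the saddle point stand? The calculation arrives at a barrier in electronic energy above the separated molecules at ωB97M-V/def2-TZVP//B3LYP-D3(BJ)/def2-SVP in the gas phase that comes to 19.4 kcal/mol. This is where you begin, and every other kind of energy is placed against it.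

Take the zero-point energy on board and you reach a barrier in electronic energy with zero-point energy above the separated molecules at ωB97M-V/def2-TZVP//B3LYP-D3(BJ)/def2-SVP in the gas phase that comes to 20.0 kcal/mol. What about enthalpy? Here you read a barrier in enthalpy above the separated molecules at ωB97M-V/def2-TZVP//B3LYP-D3(BJ)/def2-SVP in the gas phase that comes to 19.6 kcal/mol. Now comes free energy, and you get a barrier in free energy (harmonic, 1 atm) above the separated molecules at ωB97M-V/def2-TZVP//B3LYP-D3(BJ)/def2-SVP in the gas phase that comes to 32.0 kcal/mol. The barrier, counted from the separated molecules, rises by 12.6 kcal/mol when free energy (harmonic, 1 atm) takes the place of electronic energy at B3LYP-D3(BJ)/def2-SVP in the gas phase. And the low modes? Their treatment gives you a barrier in free energy (low modes after Grimme, 1 atm) above the separated molecules at ωB97M-V/def2-TZVP//B3LYP-D3(BJ)/def2-SVP in the gas phase that comes to 32.8 kcal/mol.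

One more choice remains, the standard state. For dissolved molecules, the standard state is the reference concentration, fixed by agreement, at which each species is counted when its free energy is quoted. With the harmonic treatment, you now have a barrier in free energy (harmonic, 1 M) above the separated molecules at ωB97M-V/def2-TZVP//B3LYP-D3(BJ)/def2-SVP in the gas phase that comes to 30.1 kcal/mol. With the low modes treated as before, the calculation has a barrier in free energy (low modes after Grimme, 1 M) above the separated molecules at ωB97M-V/def2-TZVP//B3LYP-D3(BJ)/def2-SVP in the gas phase that comes to 30.9 kcal/mol.

Where does all this lead? The step has a -17.5 kcal/mol reaction energy in electronic energy between the minima at the two ends of the path at ωB97M-V/def2-TZVP//B3LYP-D3(BJ)/def2-SVP in the gas phase. The path shows a -9.7 kcal/mol reaction energy in electronic energy between the minima at the two ends of the path at B3LYP-D3(BJ)/def2-SVP in the gas phase.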